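`CC(C)(C)[C@@H:9]1[CH:8]=[CH:5][CH2:2][S:4]1(=O)=O>>CC(C)(C)/[CH:9]=[CH:8]/[CH:5]=[CH2:2].O=[S:4]=O`

`CC(C)(C)O[C@@H:9]1[CH:8]=[CH:5][CH2:2][S:4]1(=O)=O>>CC(C)(C)O/[CH:9]=[CH:8]/[CH:5]=[CH2:2].O=[S:4]=O`

The two reactions drawn here belong to one class: read from left to right, each is a cheletropic loss of sulfur dioxide from a 3-sulfolene to a diene.

The two reactants differ at one position: C9 carries a tert-butyl group, bound through carbon, in the tert-butyl member and a tert-butoxy group, bound through oxygen, in the tert-butoxy member. Each reactant is a five-membered ring containing one sulfur atom. Around the ring run S4, C2, C5, C8 and C9, with C9 bonded back to S4. S4 bears two oxygen atoms, C2 is a methylene carbon, C5 and C8 each bear one hydrogen and share the ring's double bond, and C9 bears one hydrogen beside the varied group. In both reactions C9-S4 and C2-S4 break, and no new bond to another atom forms. C8-C5 drops to a single bond, while C9-C8 and C5-C2 each rise to a double bond. The varied group sits directly on C9, an atom that loses a bond. S4 and its two oxygen atoms make up sulfur dioxide, the same product in each reaction. The other product is an open-chain diene running C9, C8, C5, C2, with a methylene end at C2 and the varied group still on C9 at the other end.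

The kind of energy and the medium stay the same throughout: electronic energy, in the gas phase; no lower barrier is named where the two lie within 1.0 kcal/mol; the zero of both barriers is the reactant at its lowest located minimum; the geometries come from B3LYP-D3(BJ)/def2-SVP for both levels.

At B3LYP/def2-SVP, the tert-butyl member has a barrier of 16.8 kcal/mol and the tert-butoxy member one of 9.7 kcal/mol, a gap of 7.1 kcal/mol with the tert-butoxy member as the lower.

At B3LYP-D3(BJ)/def2-SVP the calculation gives 18.3 kcal/mol for the tert-butyl member and 10.7 kcal/mol for the tert-butoxy member; the gap is 7.6 kcal/mol, and the lower barrier is the tert-butoxy member's.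

Between B3LYP/def2-SVP and B3LYP-D3(BJ)/def2-SVP the two barriers move by +1.5 kcal/mol (the tert-butyl member) and +1.0 kcal/mol (the tert-butoxy member): the gap (the tert-butoxy member's barrier less the tert-butyl member's) goes from -7.1 kcal/mol to -7.6 kcal/mol and so moves by 0.5 kcal/mol.

Among 397 counted pairs that 293 reactions of the class form, by size, the median move is 0.7 kcal/mol for a barrier and 0.5 kcal/mol for a gap, and eight gaps of ten move by 1.1 kcal/mol or less; 246 of the pairs have a gap that is called at B3LYP/def2-SVP: at B3LYP-D3(BJ)/def2-SVP the order is kept in 192 of these, turned round in none and too close to call in 54; this pair is one of those counted.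

Where a further pair of the class comes in, the estimate of the gap at B3LYP-D3(BJ)/def2-SVP is the gap at B3LYP/def2-SVP, to within 1.1 kcal/mol in eight cases of ten; against a gap's 0.5 kcal/mol, a barrier's own median move is 0.7 kcal/mol: more, but not twice as much; these numbers leave aside how near either level comes to the truth.

This pair's own move of the gap, 0.5 kcal/mol, lies within the 1.1 kcal/mol of eight in ten; and the order stands: the lower barrier is the tert-butoxy member's at B3LYP/def2-SVP and at B3LYP-D3(BJ)/def2-SVP.

How often such an estimate holds was counted on some computed cases of the class; for further cases it may hold less often.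

B3LYP-D3(BJ)/def2-SVP puts the barriers too low: on the same geometries ωB97M-V/def2-TZVP gives 31.0 kcal/mol for the tert-butyl member and 23.1 kcal/mol for the tert-butoxy member.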